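Exam question: given `CC(C)(C)[C:9]1=[CH:3][CH2:8][S:10](=O)(=O)[CH2:5][CH:2]=[CH:7]1>>CC(C)(C)/[C:9]([CH:3]=[CH2:8])=[CH:7]/[CH:2]=[CH2:5].O=[S:10]=O`, trace this reaction along its path from the reactant end to the product end and state how high its barrier is.

Start with the ring as drawn. It has seven members: C9, C3, C8, S10, C5, C2 and C7. S10 carries two oxygen atoms, each by a double bond, and it is flanked by the two methylene groups C8 and C5. The tert-butyl group stands on C9. C9 is doubly bonded to C3, and C3 is joined to the methylene carbon C8. On the other side of the ring, C9 is singly bonded to C7, C7 is doubly bonded to C2, and C2 is joined to the methylene carbon C5. So each carbon attached to sulfur sits next to one of the two ring double bonds.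

The step drawn here, read from left to right, is a cheletropic loss of sulfur dioxide from a 2,7-dihydrothiepine 1,1-dioxide to a hexa-1,3,5-triene whose middle double bond is cis along the chain.

Two bonds break, C8-S10 and C5-S10, and S10 leaves with its two oxygen atoms. The carbon chain from C8 through C3, C9, C7 and C2 to C5 stays whole. Its bonds are redrawn: C8-C3 rises to a double bond, C9-C7 rises to a double bond and C2-C5 rises to a double bond, whereas C3-C9 and C7-C2 drop to a single bond. The tert-butyl group remains on C9.

What the structures leave open needs the calculation. The level is B3LYP-D3(BJ)/def2-SVP in the gas phase and the energies are given in electronic energy, unless something else is named; a barrier is counted from the minimum at the reactant end of the path. The bond orders are of Wiberg's kind, in the IAO basis and the charges are IAO charges.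

Take S10 and its two neighbours, C8 and C5. 3% into the stretch of the path in which the bonds change, the electronic energy at B3LYP-D3(BJ)/def2-SVP in the gas phase stands at 7.6 kcal/mol above the minimum at the reactant end of the path; C8-S10 is 1.94 Å long (bond order 0.66), C5-S10 is 1.86 Å long (0.70).

Where does the transition state lie? The transition state lies at 49% of the stretch of the path in which the bonds change.

How high does it stand? The calculation gives a barrier in electronic energy above the minimum at the reactant end of the path at B3LYP-D3(BJ)/def2-SVP in the gas phase that comes to 22.1 kcal/mol. Beside it stands a barrier in electronic energy above the minimum at the reactant end of the path at ωB97M-V/def2-TZVP//B3LYP-D3(BJ)/def2-SVP in the gas phase that comes to 39.2 kcal/mol.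

How far have the bond changes come at the transition state? Judged by how far the bond changes have come at the transition state, 63% on average (under 40% early, over 60% late), the transition state is late; the per cent of the stretch says where it lies on the way, which is another measure. The path has a single stage.

Now S10 again, with C8 and C5. 99% into the stretch of the path in which the bonds change, the electronic energy at B3LYP-D3(BJ)/def2-SVP in the gas phase stands at 17.1 kcal/mol above the minimum at the reactant end of the path; C8-S10 is 2.97 Å long (bond order 0.03), C5-S10 is 2.72 Å long (0.08). At 99% of that stretch the path is not yet at its end: the energy there lies 6.4 kcal/mol above the minimum at the product end of the path. The step comes with a reaction energy of 10.7 kcal/mol in electronic energy between the minima at the two ends of the path at B3LYP-D3(BJ)/def2-SVP in the gas phase. The def2-SVP basis is too small for the bonds of oxidised sulfur. With the geometries unchanged, a better level, ωB97M-V/def2-TZVP, gives this step a reaction energy of +22.4 kcal/mol.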